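Let us stand at the reactant end of the path, where every bond is as drawn, and write the whole change on the board: `C[C:3](=[S:9])[O:5][c:2]1ccccc1C#N>>C[C:3]([S:9][c:2]1ccccc1C#N)=[O:5]`. The step drawn here, read from left to right, is a 1,3 shift of an aryl group from oxygen to sulfur in O-aryl thiono compounds.

We read the left side slowly. C3 carries a methyl group, a double bond to S9 and a single bond to O5. O5 in turn is bonded to C2, a carbon of a benzene ring. The neighbouring ring carbon bears the cyano group. S9 has C3 as its one partner.

On the right side we find the same atoms in a new arrangement. C3 holds its methyl group, O5 and S9, but O5 is now the doubly bonded atom and S9 the singly bonded one, and S9 holds C2. The ring and its cyano group appear on both sides as the same unit. Both sides hold the same atoms, so this is one molecule rearranging, with nothing added and nothing lost. Reading the two drawings against each other, C2-S9 forms and C2-O5 breaks. O5-C3 rises to a double bond, and C3-S9 drops to a single bond.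

Before we walk along the path, we agree on our terms. Energies are given in electronic energy at B3LYP-D3(BJ)/def2-SVP in the gas phase and a barrier is counted from the minimum at the reactant end of the path, unless something else is named. Bond orders are Wiberg bond orders in the IAO basis. The path runs in one stage.

We walk it with our eyes on C2 and its two bonds, C2-S9 and C2-O5: once 24% of the stretch of the path in which the bonds change lies behind, the electronic energy at B3LYP-D3(BJ)/def2-SVP in the gas phase has come to 27.6 kcal/mol above the minimum at the reactant end of the path; C2-S9 measures 2.39 Å (bond order 0.23), C2-O5 measures 1.55 Å (0.82).

Next we mark the summit on the board. Where does the transition state lie? The transition state comes at 51% of the stretch of the path in which the bonds change. What do C2-S9 and C2-O5 measure right at that place? Once 51% of the stretch of the path in which the bonds change lies behind, the electronic energy at B3LYP-D3(BJ)/def2-SVP in the gas phase has come to 39.5 kcal/mol above the minimum at the reactant end of the path; C2-S9 measures 2.23 Å (bond order 0.58), C2-O5 measures 1.82 Å (0.48). How high is the climb to that summit? The climb comes out as a barrier of 39.5 kcal/mol above the minimum at the reactant end of the path, in electronic energy at B3LYP-D3(BJ)/def2-SVP in the gas phase. Beside it we write a barrier of 40.9 kcal/mol above the minimum at the reactant end of the path, in electronic energy at ωB97M-V/def2-TZVP//B3LYP-D3(BJ)/def2-SVP in the gas phase. How far have the bonds at C2 changed there, counted in bond order? At the transition state the two forming and breaking bonds stand, on average, at 54% of their change in bond order; under 40% counts as early and over 60% as late, so it is central; the per cent of the stretch measures something else, the place on the way.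

On the other side of the summit we return to C2, S9 and O5: once 97% of the stretch of the path in which the bonds change lies behind, the electronic energy at B3LYP-D3(BJ)/def2-SVP in the gas phase has come to 13.1 kcal/mol above the minimum at the reactant end of the path; C2-S9 measures 1.94 Å (bond order 0.96), C2-O5 measures 2.24 Å (0.05).

From the point at 97% of that stretch the energy has 24.0 kcal/mol yet to fall to the minimum at the product end of the path. The calculation gives a -10.9 kcal/mol reaction energy between the minima at the two ends of the path, in electronic energy at B3LYP-D3(BJ)/def2-SVP in the gas phase.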